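`c1(cnc(c(c1)F)CNC(=O)[N:4](O)[CH:5]1[CH2:7][CH2:9][C:8]([CH2:3][CH2:2]1)([F:1])[F:6])-c1cc(cc(F)c1-c1nn(nn1)C)Cl`

I start with the rings. A tetrazole with a methyl on one nitrogen is joined by a single bond to a benzene ring. That benzene ring is joined by another single bond to a pyridine. The benzene ring bears a fluorine beside the tetrazole and a chlorine opposite it. The pyridine bears a fluorine, and on the neighbouring carbon a methylene leads to a urea. The far nitrogen of that urea, N4, carries a hydroxyl and bonds to C5 of a cyclohexane. I draw it: `c1(cnc(c(c1)F)CNC(=O)[N:4](O)[CH:5]1[CH2:7][CH2:9][C:8]([CH2:3][CH2:2]1)([F:1])[F:6])-c1cc(cc(F)c1-c1nn(nn1)C)Cl`. The origin of the energies and geometries is the neural network potential OrbMol v2. My eye goes to the last ring, which runs C5-C2-C3-C8-C9-C7 and back to C5. The motion is a cyclohexane ring leaving its chair. C8 lies opposite C5 and carries F1 and F6, while C2, C3, C9 and C7 are plain methylenes. The rest of the molecule hangs from C5 through N4.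

Where do N4, F1 and F6 stand in the chair? What shape does the ring reach at the other minimum? How far does the ring pucker along the way? How tall is the climb, and where does it end?

I take the shapes first. In the chair, N4 on C5 is equatorial, F6 on C8 is equatorial and F1 on C8 is axial. Whether this chair is the lower of the two was not computed. A chair lies at the start and a twist-boat at the end. The ring's puckering amplitude moves from 0.56 Å through 0.57 Å in the transition structure to 0.75 Å. The potential was trained to match ωB97M-V/def2-TZVPD. Now I turn to the energy ledger. Energies are gas-phase electronic energy, counted from the starting form. Leaving the chair, the ring climbs a 9.6 kcal/mol barrier. A single initial conformer lies behind the barrier. The second minimum sits 4.0 kcal/mol above the first. From the twist-boat, I read off a barrier of 5.6 kcal/mol for the way back. This is the first leg of a ring inversion; the way on to the other chair was not computed.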